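What the forecaster could see was limited to the drawn molecules, the bonds that change, the level of theory and the medium; no energy, no length and no bond order of the calculation was before it. The whole reaction is `Cl[c:1]1o[cH:6][cH:9][cH:5]1.O=C[C:7](Br)=[CH2:8]>>O=C[C@:7]1(Br)[C@H:6]2O[C@:1](Cl)([CH:5]=[CH:9]2)[CH2:8]1`. To fix the names, partner A is `Cl[c:1]1[cH:5][cH:9][cH:6]o1`, which bears C1, C5, C6 and C9, and partner B is `[CH2:8]=[C:7](Br)C=O`, which bears C7 and C8. In partner A the ring as drawn has five members, one of them oxygen; C1 carries the chlorine and is bonded to that oxygen, and C6, on the other side of the oxygen, carries a hydrogen. In partner B the methylene end is C8, while C7 carries both the bromine and the aldehyde group. C1-C8 forms and C6-C7 forms, so a new carbon ring closes across partner A and the oxygen becomes a bridge in the product `O=C[C@@:7]1(Br)[CH2:8][C@@:1]2(Cl)[CH:5]=[CH:9][C@@H:6]1O2`. In the drawn structures C5-C9 rises to a double bond, while C8-C7 drops to a single bond. At the saddle point the reacting atoms form a ring of six atoms, and the path treated is the endo one, with the aldehyde carbonyl group s-cis to the reacting C8-C7 double bond.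

From these structures the forecaster reasoned toward two unequal new bonds. It thought that the aldehyde group and the bromine would polarise partner B and that C8 would be its most electrophilic site. The forecaster judged C1 to be the most nucleophilic end of partner A, since it expected donation from the ring oxygen and from the lone pairs of the chlorine; this was probably a mistake, as the oxygen is bonded to both ends and donation from the chlorine favours the far end, C6. On the forecaster's premise, the contact between C1 and C8 was expected to be the shorter one at the saddle point. The other contact should trail, the forecaster argued, since C7 bears two substituents and would become a fully substituted carbon. On the position of the saddle point the forecaster reasoned that partner A would give up the stabilisation of its ring and that the product would gain only limited stability in return. It thought that this would push the saddle point toward the product side, yet it expected the trailing contact to remain long; its guess was a central transition state. For the barrier the forecaster expected a moderately high value for a ring of this kind, and it thought that the chlorine would add something to it.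

The geometry comes first in the calculated results. The optimised saddle point has C1-C8 measuring 1.89 Å at the transition state. For this contact, the forecast of 2.15 Å for C1-C8 is 0.26 Å longer than the calculated value. The second new bond appears as C6-C7 measuring 2.57 Å. The forecast of 2.60 Å for C6-C7 is 0.03 Å longer than the calculated value and counts as a hit. For scale, the product end of the path has C1-C8 measuring 1.56 Å at the product end of the path and C6-C7 measuring 1.58 Å.

How far the bonding itself has come is a separate question from distance, and it needs a convention: by bond order is meant the Wiberg bond order in the IAO basis, by charge the IAO charge, at B3LYP-D3(BJ)/def2-SVP. By that count, C1-C8 has covered 58% of the way to its product bond order at the transition state, and C6-C7 has covered 23% of the way to its product bond order. The average is given directly: the two forming bonds have made 40% of their change in bond order on average. The degree of evenness is expressed as a synchronicity of 0.56 at the transition state. As to where the saddle point lies along the path, the blind forecast that the transition state would be central holds: the transition state is central.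

The energies remain, and their convention must be stated before any of them: the level is ωB97M-V/def2-TZVP//B3LYP-D3(BJ)/def2-SVP in the gas phase and the energies are given in electronic energy, unless something else is named; a barrier is counted from the separated molecules. At the level of the geometry optimisation the calculation gives a barrier in electronic energy above the separated molecules at B3LYP-D3(BJ)/def2-SVP in the gas phase that comes to 11.8 kcal/mol. That number can be taken apart: the 18.9 kcal/mol of electronic energy to distort partner A, the 13.4 kcal/mol of electronic energy to distort partner B and the electronic interaction energy of -20.5 kcal/mol between them add up to the barrier of 11.8 kcal/mol in electronic energy above the separated molecules at B3LYP-D3(BJ)/def2-SVP in the gas phase. The overall change from the two reactants to the bicyclic product is a -16.1 kcal/mol reaction energy in electronic energy between the separate, relaxed molecules of the two sides at ωB97M-V/def2-TZVP//B3LYP-D3(BJ)/def2-SVP in the gas phase. The refined single-point energies yield a barrier in electronic energy above the separated molecules at ωB97M-V/def2-TZVP//B3LYP-D3(BJ)/def2-SVP in the gas phase that comes to 17.2 kcal/mol. Set against that value, the blind forecast of 19.5 kcal/mol for the barrier in electronic energy above the separated molecules at ωB97M-V/def2-TZVP//B3LYP-D3(BJ)/def2-SVP in the gas phase lies 2.3 kcal/mol over the calculated value.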